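Start with the groups next to the metal in this step: `[Ni:5]([Br:6])([CH2:3][CH2:4]c1c(=O)[nH]c(n(C2CCCC2)c1)=O)<-[P:2](C1CCCCC1)(C1CCCCC1)C1CCCCC1>>[NiH:5]<-1(<-[CH:4](=[CH2:3]1)c1cn(C2CCCC2)c(=O)[nH]c1=O)(<-[P:2](C1CCCCC1)(C1CCCCC1)C1CCCCC1)[Br:6]`. The ligands on Ni5 at the start include tricyclohexylphosphine and bromide. The third group on Ni5 is a two-carbon chain bonded through C3, and C4 of that chain carries a six-membered uracil ring with a five-membered cyclopentyl ring on one of its nitrogens. You ask what becomes of H4 on that chain. As drawn, the step is a beta-hydride elimination at nickel. By the drawing, Ni5-H4 forms, and C4-H4 breaks; C4 joins Ni5 as part of the bound alkene. The neural network potential OrbMol v2 supplied the energies and coordinates. Though it is not drawn, at the start H4 and C4 are already held by Ni5, an agostic contact.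

The forecaster was given the structures, the type of step, the method and a remark on the start, and no number. The forecaster took the start as already primed: with C4 and H4 both touching Ni5, the C4-H4 bond was donating into the empty site and was stretched, and most of the cost of bringing the hydrogen to the metal looked paid. What remained, it reasoned, was a brief transfer of H4 from C4 to Ni5 while C3 and C4 rotated towards a side-on alkene. It counted nickel's compact metal-hydrogen interaction and the electron-rich phosphine, which makes nickel a good donor into the breaking carbon-hydrogen antibonding orbital, in favour of an easy transfer, with the bromide leaving the new hydride a place to settle without strong competition. Against that it set a little strain, from the rearrangement needed to keep the hydride from lying across from the phosphine and from that bulky phosphine meeting the ring-bearing C4. The electron-poor ring, it judged, made H4 slightly less hydridic yet stabilised the emerging alkene, and these effects nearly cancelled, with a slight tendency to help. It settled on a low barrier, the sort paid when an agostic species collapses to a hydride alkene complex, and on a saddle point fairly late in metal-hydrogen contact.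

Now the calculation, geometry first. All three points were computed with paired spins, as a singlet. Look at the start around H4. C4-H4 is 1.23 Å in the first minimum, and the angle C4-H4-Ni5 is 95° in the first minimum. In the first minimum Ni5-C4 is 2.11 Å. Now follow H4 on its way to Ni5. Ni5-H4 is 1.61 Å in the first minimum, 1.44 Å at the saddle and 1.44 Å in the second minimum. The guess for Ni5-H4 at the saddle, 1.50 Å, ended up 0.06 Å too long. No length is given for C4-H4 at the saddle, where the method is less sure. Turn now to the rest of the frame. C3-C4 passes from 1.47 Å in the first minimum to 1.39 Å in the transition structure and to 1.36 Å in the second minimum. In the first minimum Ni5-C3 is 1.89 Å, at the saddle point 2.01 Å. In the first minimum Ni5-P2 is 2.25 Å, at the transition state 2.19 Å, in the second minimum 2.14 Å. Ni5-Br6 is 2.30 Å in the first minimum, 2.35 Å in the transition state and 2.39 Å in the second minimum. At the start C3 stands across Ni5 from P2, at the end the former H4 from Br6; forms with the ligands rearranged were not examined.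

OrbMol v2 approximates ωB97M-V/def2-TZVPD, and a small network trained at that level on like steps corrected the electronic energies. Energies come next. Counting starts at the starting minimum, in gas-phase electronic energy. The computation gives a saddle point 2.1 kcal/mol above the start. The barrier belongs to a single initial conformer. On the barrier the forecaster offered 6.0 kcal/mol, which is 3.9 kcal/mol too high. The end lies at 0.7 kcal/mol against the start, which counts as level. One barrier of the step, forward or back, lies near the method's error. Zero-point energy is left out of the electronic energies, and a hydrogen moves in this step, and the reverse barrier stays below one kcal/mol once zero-point energy is added. The earlier and later steps of the cycle were not computed.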